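`CO[C:1]1=[CH:10][C@H:2]2[O:5][C:11](=O)[C@@H:7]1[C:8](OC)=[C:9]2C>>CO[c:1]1[cH:10][cH:2][c:9](C)[c:8](OC)[cH:7]1.O=[C:11]=[O:5]`

`CO[C:1]1=[CH:10][C@@H:2]2[O:5][C:11](=O)[C@H:7]1[C:8](C(F)(F)F)=[C:9]2C>>CO[c:1]1[cH:10][cH:2][c:9](C)[c:8](C(F)(F)F)[cH:7]1.O=[C:11]=[O:5]`

Taken from left to right as drawn, each of the two reactions is a retro-Diels-Alder loss of carbon dioxide from the bicyclic adduct of a 2-pyrone and an alkyne.

Both reactions have one skeleton on the left-hand side and carbon dioxide among the molecules on the right-hand side, and the same labels stand on the same atoms. In the methoxy member and in the trifluoromethyl member alike, the left-hand side is one bicyclic molecule with bridgeheads C2 and C7. Three bridges join them: C1 and C10 with a double bond between them, C8 and C9 with a double bond between them, and O5 and C11, where C11 also bears a carbonyl oxygen. The right-hand side holds two molecules, a substituted benzene ring and carbon dioxide. The ring carbons are C1, C10, C2, C9, C8 and C7; C11 and O5 stand in the carbon dioxide. Two bonds are gone on the right-hand side, C7-C11 and C2-O5, and no pair of atoms is bonded there that is unbonded on the left-hand side. O5-C11 rises to a double bond. C1-C10 and C8-C9, drawn double on the left-hand side, and C7-C1, C7-C8, C10-C2 and C2-C9, drawn single there, are ring bonds of the benzene ring on the right-hand side. The one changed group stands on C8: a methoxy group in the methoxy member, a trifluoromethyl group in the trifluoromethyl member. On the left-hand side C8 is a double-bonded carbon next to bridgehead C7, which holds the breaking bond to C11, and two bonds from C2. On the right-hand side the group stands on the same atom, a ring carbon between C7 and C9.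

Right-hand side less left-hand side, taken between the separate, relaxed molecules of the two sides: that is either member's reaction energy; lower means more negative or less positive, and a lower member is named only where the two differ by more than 1.0 kcal/mol; at neither level is a structure relaxed again: reactants and products stand as optimised at B3LYP-D3(BJ)/def2-SVP; the four reaction energies are electronic energies, computed for the gas phase.

At M06-2X/def2-TZVP the reaction energy of the methoxy member is -46.5 kcal/mol and that of the trifluoromethyl member -43.4 kcal/mol; the methoxy member's reaction energy is the lower of the two, by 3.1 kcal/mol.

The reaction energies at ωB97M-V/def2-TZVP are -43.3 kcal/mol (the methoxy member) and -40.1 kcal/mol (the trifluoromethyl member): the methoxy member is lower in reaction energy by 3.2 kcal/mol.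

The difference, the trifluoromethyl member's reaction energy less the methoxy member's, is what a formal exchange would cost or give: the trifluoromethyl member's reaction forwards together with the methoxy member's backwards.

The step from M06-2X/def2-TZVP to ωB97M-V/def2-TZVP changes the reaction energy of the methoxy member by +3.2 kcal/mol and that of the trifluoromethyl member by +3.3 kcal/mol; the difference reads +3.1 kcal/mol at M06-2X/def2-TZVP and +3.2 kcal/mol at ωB97M-V/def2-TZVP and so changes by 0.1 kcal/mol.

For 329 counted pairs from 247 reactions of the class, 0.2 kcal/mol is the median size of a difference's change, 2.7 kcal/mol that of a reaction energy's shift; in eight pairs out of ten the change is 0.3 kcal/mol or less; of 245 pairs with a lower member at M06-2X/def2-TZVP, that member is still the lower at ωB97M-V/def2-TZVP in 231, the other one in none, and the call is too close in 14; this pair is one of the pairs counted for the class.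

If a further pair from the class is to be judged, estimate the difference at ωB97M-V/def2-TZVP by the one at M06-2X/def2-TZVP; eight times out of ten the two lie within 0.3 kcal/mol; the lower member stays the lower in 231 of 245 pairs that can be ranked; a difference changes by 0.2 kcal/mol in the median, a reaction energy on its own shifts by 2.7 kcal/mol: at least twice as much; the accuracy of either level is not what these counts test.

This pair's own difference changes by 0.1 kcal/mol between the two settings, within the rule's 0.3 kcal/mol; at M06-2X/def2-TZVP as at ωB97M-V/def2-TZVP, the lower reaction energy belongs to the methoxy member.

How often such an estimate holds was counted on some computed cases of the class; for further cases it may hold less often.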